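`C[CH:7]=[C:3]=O.CCO[CH:2]=[CH2:6]`

The question is which bonds change in this step, how far apart its barriers at two kinds of calculation lie, whether the step goes with its class, and what is to be allowed for on a next step of that class. A methyl group and one hydrogen sit on C7 of the ketene `C[CH:7]=[C:3]=O`, and C3 next to it bears the carbonyl oxygen and no other group. In the partner `CCO[CH:2]=[CH2:6]`, an ethoxy group and one hydrogen sit on C2, bonded to it through the ether oxygen, while C6 is a methylene end with two hydrogens. The whole change reads `C[CH:7]=[C:3]=O.CCO[CH:2]=[CH2:6]>>CCO[C@@H:2]1[C:3](=O)[C@@H:7](C)[CH2:6]1`. As drawn, from left to right, this step is a [2+2] cycloaddition of a ketene with an alkene to a cyclobutanone. The ketene brings its C7-C3 double bond and the alkene its C2-C6 double bond. Two bonds form between the molecules. C7-C6 forms between the methyl-bearing carbon of the ketene and the methylene carbon of the alkene. C3-C2 forms between the carbonyl carbon and the ethoxy-bearing carbon. C7-C3 drops to a single bond, and C2-C6 drops to a single bond. The carbon-oxygen double bond at C3 stays a double bond as drawn. No hydrogen moves: C7 and C2 each keep one, and C6 keeps two. New in the product `CCO[C@@H:2]1[C:3](=O)[C@@H:7](C)[CH2:6]1` is a four-membered carbon ring of C2, C3, C7 and C6, in which C2 and C7 flank the carbonyl carbon C3 and are now stereocentres, and C6 stands across the ring from C3. On geometries from B3LYP-D3(BJ)/def2-SVP throughout: electronic energies in the gas phase, with barriers from the separated molecules. Between B3LYP/def2-SVP and B3LYP-D3(BJ)/def2-SVP this step's barrier moves by -6.3 kcal/mol: from 29.9 kcal/mol to 23.6 kcal/mol. Eight of ten of the 87 steps of its class computed alike show a move between -7.0 kcal/mol and -5.3 kcal/mol, with a median of -6.1 kcal/mol: this step lies inside that span. In eight of ten or more of these steps the class's median, added to the barrier at B3LYP/def2-SVP, gave the barrier at B3LYP-D3(BJ)/def2-SVP to within 0.9 kcal/mol: on a next step of the class computed alike allow for that much. This step's own sum, 23.8 kcal/mol, misses its barrier at B3LYP-D3(BJ)/def2-SVP by 0.2 kcal/mol: within the allowance; with nothing added the two barriers lie 6.3 kcal/mol apart; this step is itself among the 87 steps counted.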